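Question: follow the fragmentation `N[CH:4]([CH:9]=O)[CH:2](O)[CH3:5]>>N/[CH:4]=[CH:2]/O.O=[CH:9][CH3:5]` along its computed path and say where the transition state lies, in what sequence the bonds change, and how high the barrier is.

Answer. Start with the bonds, named by their atom labels. In the reactant `N[CH:4]([CH:9]=O)[CH:2](O)[CH3:5]` the methyl carbon C5 is bonded to C2, the carbon that carries the hydroxyl group. C2 is bonded to C4, the carbon that carries the amino group, and C4 in turn holds the aldehyde carbon C9. The products are `N/[CH:4]=[CH:2]/O` and `O=[CH:9][CH3:5]`. Reading one side against the other, C5-C9 forms, C2-C5 breaks and C4-C9 breaks. C2-C4, drawn single in the reactant, rises to a double bond in the amino enol. The methyl group therefore leaves C2 and ends on the aldehyde carbon, and the aldehyde carbon leaves C4. The four reacting atoms C2, C4, C9 and C5 close a ring of four atoms at the transition state.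

The drawn structures leave three things open. Where on the path does the transition state lie? Do the two breaking bonds change at once, or one after the other? How high is the barrier?

Two conventions are needed to read the path. On the bonds, bond orders are Wiberg bond orders in the IAO basis and charges are IAO charges. On the energies, what follows is electronic energy at B3LYP-D3(BJ)/def2-SVP in the gas phase wherever nothing else is named, with each barrier counted from the minimum at the reactant end of the path.

Begin at the reactant end and look at the methyl carbon: how long is its bond to C2, how distant is C9, and is the link between C4 and the aldehyde carbon still that of the starting molecule? In the calculation, 2% into the stretch of the path in which the bonds change, the electronic energy at B3LYP-D3(BJ)/def2-SVP in the gas phase stands at 33.1 kcal/mol above the minimum at the reactant end of the path; C5-C9 is 2.37 Å long (bond order 0.05), C2-C5 is 1.82 Å long (0.90), C4-C9 is 1.51 Å long (0.96).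

The next thing to look at is the top of the profile, and where it stands among the bond changes. According to the computed path, the transition state lies at 47% of the stretch of the path in which the bonds change, and judged by how far the bond changes have come, the transition state is central. The profile itself is simple: the path has a single stage.

Now the sequence. The methyl carbon takes part in two of the changing bonds and C4 in one breaking bond, so the question is how the loss of the aldehyde carbon from C4 stands against the transfer of the methyl group. For the two breaking bonds, along the path C2-C5 changes before C4-C9. For the new bond, along the path C5-C9 changes before C4-C9.

Go on to the product end and look at the same three distances again: is the methyl carbon now held by C9, how distant is it from C2, and what is left between C4 and C9? Here 98% into the stretch of the path in which the bonds change, the electronic energy at B3LYP-D3(BJ)/def2-SVP in the gas phase stands at 34.1 kcal/mol above the minimum at the reactant end of the path; C5-C9 is 1.52 Å long (bond order 0.99), C2-C5 is 2.66 Å long (0.01), C4-C9 is 2.26 Å long (0.14).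

What remains is the height of the climb. The optimised saddle point gives a barrier in electronic energy above the minimum at the reactant end of the path at B3LYP-D3(BJ)/def2-SVP in the gas phase that comes to 79.4 kcal/mol. A single-point energy on the same geometries yields a barrier in electronic energy above the minimum at the reactant end of the path at ωB97M-V/def2-TZVP//B3LYP-D3(BJ)/def2-SVP in the gas phase that comes to 83.2 kcal/mol.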